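`CN(C)C(=O)[C:7]#[N+:3][N-:1]C.CN(C)[C:9]#[N:8]`

I have two bonds to make, C7-N8 and N1-C9, and no bond to break outright. The reaction as drawn is `CN(C)C(=O)[C:7]#[N+:3][N-:1]C.CN(C)[C:9]#[N:8]>>CN(C)C(=O)[c:7]1[n:3][n:1](C)[c:9](N(C)C)[n:8]1`. The step drawn here, read from left to right, is a 1,3-dipolar cycloaddition of a nitrile imine to a cyano group.

I read the left partner first. C7 carries the dimethylamide group and stands in a triple bond to N3. N3 bears the formal plus charge. N3 is joined to N1, and N1 bears the formal minus charge and a methyl group. So the chain C7, N3, N1 has three atoms, and its two ends are C7 and N1.

Now the right partner. C9 carries the dimethylamino group and stands in a triple bond to N8. That bond offers me two ends as well, C9 and N8.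

The drawing pairs the ends for me. C7 goes with N8. N1 goes with C9.

Then I check the right side. The product holds a five-membered ring. Going round it, I meet C7, N3, N1, C9 and N8. The methyl group is still on N1, the dimethylamide group is still on C7, and the dimethylamino group is still on C9. The formal charges are gone. No atom leaves, and no hydrogen moves.

That settles the bookkeeping. The rest I take from the calculation, so I fix my terms. The setting, unless another is named: electronic energy, B3LYP-D3(BJ)/def2-SVP, the gas phase, with a barrier measured from the complex of the two partners. By bond order is meant the Wiberg bond order in the IAO basis, by charge the IAO charge.

I start the walk with the two pairs of atoms, C7 with N8 and N1 with C9. 1% into the stretch of the path in which the bonds change, the electronic energy at B3LYP-D3(BJ)/def2-SVP in the gas phase stands at 10.1 kcal/mol above the complex of the two partners; C7-N8 is 2.57 Å long (bond order 0.05), N1-C9 is 2.50 Å long (0.08).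

Where does the transition state lie? The transition state lies at 30% of the stretch of the path in which the bonds change.

How far have the bond changes come there? Judged by how far the bond changes have come at the transition state, 20% on average (under 40% early, over 60% late), the transition state is early; the per cent of the stretch says where it lies on the way, which is another measure.

How high is the transition state? The climb comes out as a 15.2 kcal/mol barrier in electronic energy above the complex of the two partners at B3LYP-D3(BJ)/def2-SVP in the gas phase. Right beside it I put a 16.6 kcal/mol barrier in electronic energy above the complex of the two partners at ωB97M-V/def2-TZVP//B3LYP-D3(BJ)/def2-SVP in the gas phase.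

I note the shape of the whole walk. The path runs in one stage.

I go back to the same two pairs, C7 with N8 and N1 with C9. 99% into the stretch of the path in which the bonds change, the electronic energy at B3LYP-D3(BJ)/def2-SVP in the gas phase stands at 53.6 kcal/mol below the complex of the two partners; C7-N8 is 1.43 Å long (bond order 1.21), N1-C9 is 1.40 Å long (1.16). The path goes on beyond the point at 99% of that stretch: the energy there is still 18.4 kcal/mol above the minimum at the product end of the path. The calculation gives a reaction energy that comes to -72.0 kcal/mol in electronic energy between the minima at the two ends of the path at B3LYP-D3(BJ)/def2-SVP in the gas phase.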